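On seeing the structures, the forecaster thought of a ring opening joined to a shift of a methyl group between neighbouring carbons. The reactant `[H]/N=[C:2]1/[CH2:9][C:4]1(C(N)=O)[CH3:7]` is a three-membered ring made of C2, C9 and C4. C2 carries an exocyclic imine, C9 is a methylene carbon, and C4 bears the methyl carbon C7 and a carboxamide group. In the product `[H]/N=[C:2](/[CH3:7])[C:4](C(N)=O)=[CH2:9]` the ring is gone. Between the two drawn structures C2-C9 breaks, C7-C4 breaks and C7-C2 forms, while C4-C9 rises to a double bond. The four reacting atoms C2, C4, C7 and C9 form a ring at the transition state.

The forecaster reasoned that the imine could take up electron density as the ring bond loosened, and that the carboxamide could stabilise whatever built up on the carbon that gives up the methyl group. It reasoned that opening the small ring would help as well. The forecaster argued that a saturated migrating carbon would have to bridge its old and its new partner, and it judged such a bridge to be costly. The barrier was therefore expected to be set by that cost, with the helping groups taken off it. For the geometry, the forecaster pictured the ring bond as stretched but not severed. It expected the methyl carbon to sit about equally between its two partners. The forecaster concluded that breaking and making would both be at a middle stage, so that the transition state should be central.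

The geometry comes next. The calculation places the saddle point at 2.14 Å for C7-C2 and 1.92 Å for C7-C4 and 2.48 Å for C2-C9 at the transition state. On the two bonds of the migrating methyl carbon: C7-C2 at the transition state, 2.14 Å, is longer than C7-C4, 1.92 Å. For what these distances amount to electronically a convention is needed: by bond order is meant the Wiberg bond order in the IAO basis, by charge the IAO charge, at B3LYP-D3(BJ)/def2-SVP on the data set's geometries. The calculation gives a bond order of 0.33 for C7-C2 at the transition state, a bond order of 0.47 for C7-C4 and a bond order of 0.20 for C2-C9. For the fourth changing bond it gives a bond order of 1.33 for C4-C9. On how much of its change each bond has made: C2-C9 has made 80% of its change in bond order, and C7-C4 has made 53% of its change in bond order. For the new bond, C7-C2 has made 32% of its change in bond order. Over the whole set, the three forming and breaking bonds have made 55% of their change in bond order on average. The charges at the two atoms of the opened ring bond are given as a charge of -0.59 e on C9 and a charge of 0.28 e on C2.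

The remaining question is how high the saddle point lies. On the convention for the energies: unless something else is named, an energy here is an electronic energy at B3LYP-D3/TZVP in the gas phase, and a barrier is counted from the reactant as the data set optimised it on its own. The RGD1 data set gives the energies, at B3LYP-D3/TZVP; ours, on the set's geometries, are the bond orders and charges, at B3LYP-D3(BJ)/def2-SVP; the set assigned the saddle point to this reaction with a trained classifier, and it reports no path followed from it at a DFT level. The calculation gives a barrier of 75.3 kcal/mol in electronic energy at B3LYP-D3/TZVP in the gas phase (above the reactant as the data set optimised it on its own). For the balance of the two sides it gives a reaction energy of -23.7 kcal/mol in electronic energy at B3LYP-D3/TZVP in the gas phase (between the molecules of the two sides, each as the data set optimised it on its own). The way back has a reverse barrier in electronic energy at B3LYP-D3/TZVP in the gas phase (above the product as the data set optimised it on its own) that comes to 99.0 kcal/mol.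

The verdicts go item by item. On the energy: the blind forecast of 48.0 kcal/mol for the barrier in electronic energy at B3LYP-D3/TZVP in the gas phase (above the reactant as the data set optimised it on its own) came out 27.3 kcal/mol too low. On the new bond to the methyl carbon: the blind forecast of 2.05 Å for C7-C2 at the transition state came out 0.09 Å too short, which counts as a hit. On the ring bond: the forecast of 2.20 Å for C2-C9 came out 0.28 Å too short. On the character of the saddle point: the blind forecast that the transition state would be central holds: the saddle point is central.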